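`C/[N+:3]([CH2-:4])=[CH:8]\[C:7](C)=O.CC[C:2]#[CH:1]>>CC[C:2]1=[CH:1][CH2:4][N:3](C)[C@H:8]1[C:7](C)=O`

`CC(=O)/[CH:8]=[N+:3](\C)[CH2-:4].FC(F)(F)[C:2]#[CH:1]>>CC(=O)[C@@H:8]1[N:3](C)[CH2:4][CH:1]=[C:2]1C(F)(F)F`

The pair shown is made of two reactions of a single class: from left to right as drawn, a 1,3-dipolar cycloaddition of an azomethine ylide to an alkyne each time.

One swap separates the two: the ethyl member has an ethyl group on C2, and the trifluoromethyl member has a trifluoromethyl group there. On the left-hand side, one azomethine ylide serves both members: N3 is formally positive and double-bonded to C8, C4 is a formally negative methylene end on N3, and C8 bears an acetyl group through C7. Beside the ylide stands a terminal alkyne, with C1 bearing a hydrogen and C2 bearing the varied group. The right-hand side of each member is a single neutral molecule built on a five-membered ring of C2, C1, C4, N3 and C8. New on the right are C8-C2 and C4-C1. No atom pair that is bonded on the left is fully parted on the right. C2-C1 is triple on the left and double on the right, N3 holds C8 by a single bond on the right, and the formal charges on N3 and C4 are gone. The varied group sits directly on an atom whose bonds change: on the left it is on the alkyne carbon C2, and on the right it is on the ring carbon C2, which is bonded to C8 and double-bonded to C1.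

At neither level is a structure relaxed again: reactants and products stand as optimised at B3LYP-D3(BJ)/def2-SVP; neither the kind of energy nor the medium changes: each number is an electronic reaction energy in the gas phase; lower means further towards the negative; at 1.0 kcal/mol or less apart, two reaction energies are too close to call; one definition serves both members: right-hand side less left-hand side, taken between the separate, relaxed molecules of the two sides.

The ethyl member has a reaction energy of -71.9 kcal/mol at B3LYP-D3(BJ)/def2-SVP, the trifluoromethyl member one of -78.8 kcal/mol, so that the trifluoromethyl member lies 6.9 kcal/mol lower.

The ethyl member's reaction energy at ωB97M-V/def2-TZVP amounts to -75.4 kcal/mol, the trifluoromethyl member's to -81.9 kcal/mol: the trifluoromethyl member is lower in reaction energy by 6.5 kcal/mol.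

Subtracting the ethyl member's reaction energy from the trifluoromethyl member's gives the energy of a formal exchange: the trifluoromethyl member's reaction forwards, the ethyl member's backwards.

As the level changes, the ethyl member's reaction energy shifts by -3.5 kcal/mol, the trifluoromethyl member's by -3.1 kcal/mol; the difference between the two changes by 0.4 kcal/mol, from -6.9 kcal/mol to -6.5 kcal/mol.

Within the class (545 counted pairs from 374 reactions), the median shift of a reaction energy is 3.6 kcal/mol in size, the median change of a difference 0.8 kcal/mol; eight in ten differences change by 1.9 kcal/mol or less; a lower member can be named at B3LYP-D3(BJ)/def2-SVP in 468 pairs: at ωB97M-V/def2-TZVP the same member is lower in 447, the other in none, and the call is too close in 21; this pair was itself counted.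

On a further pair from this class, estimate the difference at ωB97M-V/def2-TZVP by the one at B3LYP-D3(BJ)/def2-SVP; eight times out of ten the two lie within 1.9 kcal/mol; of the 468 ranked pairs the ranking survives in 447; single reaction energies are shifted at least twice as much, 3.6 kcal/mol against 0.8 kcal/mol in the median; the 1.9 kcal/mol reflects how the differences scatter, not how accurate either level is.

This pair's own difference changes by 0.4 kcal/mol between the two settings, within the rule's 1.9 kcal/mol; the ranking is the same both times: the trifluoromethyl member lies lower at B3LYP-D3(BJ)/def2-SVP and at ωB97M-V/def2-TZVP.

How often such an estimate holds was counted on some computed cases of the class; for further cases it may hold less often.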